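`CC#[C:2][CH2:1][N:5](O)[CH:7]=O`

Look at the reacting atoms as drawn: C1 is a methylene carbon with the alkyne carbon C2 on one side and the nitrogen N5 on the other, N5 also carries a hydroxyl group, and C7 is a formyl carbon attached to N5, with its hydrogen and its doubly bonded oxygen. The reaction as drawn: `CC#[C:2][CH2:1][N:5](O)[CH:7]=O>>O[N:5]=[CH2:1].CC#[C:2][CH:7]=O`. A carbon-carbon bond forms, a carbon-carbon bond breaks, a carbon-nitrogen bond breaks and a carbon-nitrogen single bond becomes a double bond: this pattern the step shares with the other members of its class, steps that start from one molecule, all from two public data sets, all recomputed alike. In the steps of one class the same bonds change and the same ones share an atom; the members have at most 10 non-hydrogen atoms. The reactant `CC#[C:2][CH2:1][N:5](O)[CH:7]=O` is an open-chain formamide whose nitrogen bears a hydroxyl group and a butynyl group, with a methyl group at the other end of the triple bond. Along the chain, C2 and C7 are separated by two atoms, C1 and N5. C7-C2 forms, joining the formyl carbon directly to the alkyne carbon. C1-C2 breaks, cutting the methylene carbon off the triple bond. N5-C7 breaks, cutting the formyl carbon off the nitrogen. C1-N5 rises to a double bond. At the saddle point, C1, C2, C7 and N5 form a ring of four atoms. Two molecules come out: the oxime `[CH2:1]=[N:5]O`, with its new carbon-nitrogen double bond, and the alkynyl aldehyde `CC#[C:2][CH:7]=O`, in which C7 bears C2 where it once bore N5. Electronic energies in the gas phase, barriers from the minimum at the reactant end of the path; both levels on geometries from B3LYP-D3(BJ)/def2-SVP. This step's barrier is 82.0 kcal/mol at B3LYP/def2-SVP and 81.5 kcal/mol at B3LYP-D3(BJ)/def2-SVP: it moves by -0.5 kcal/mol. The 162 steps of its class computed alike show -0.6 kcal/mol in the median for that change, eight of ten between -1.7 kcal/mol and +0.2 kcal/mol: this step lies inside that span. A median move of -0.6 kcal/mol is less than the scatter around it: the allowance counts for more than the median; for a next step of this class computed alike, add the class's median to its barrier at B3LYP/def2-SVP and allow 1.1 kcal/mol either way for the barrier at B3LYP-D3(BJ)/def2-SVP: of the steps counted, eight of ten or more bear that out. Two distances for this step: 0.5 kcal/mol between its barriers at B3LYP/def2-SVP and at B3LYP-D3(BJ)/def2-SVP as they stand, 0.1 kcal/mol once the median is added (81.4 kcal/mol): the latter is within the allowance. This step is one of the 162 steps counted.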